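`O=[C:5]=[CH:4]Br.C[CH:7]=[O:3]>>C[C@@H:7]1[C@@H:4](Br)[C:5](=O)[O:3]1`

`O=[C:5]=[CH:4]F.C[CH:7]=[O:3]>>C[C@@H:7]1[C@@H:4](F)[C:5](=O)[O:3]1`

One class holds both reactions shown: taken from left to right as drawn, either one is a [2+2] cycloaddition of a ketene with a carbonyl compound to a beta-lactone.

The same molecule stands on the left-hand side of both reactions: acetaldehyde, `C[CH:7]=[O:3]`, with a double bond between C7 and O3. Beside it stands a ketene, `O=[C:5]=[CH:4]Br` in the bromo member and `O=[C:5]=[CH:4]F` in the fluoro member, in which C4 is doubly bonded to C5. The right-hand side of each reaction holds one molecule with a four-membered ring: `C[C@H:7]1[O:3][C:5](=O)[C@@H:4]1Br` in the bromo member, `C[C@H:7]1[O:3][C:5](=O)[C@@H:4]1F` in the fluoro member. Two bonds form, C4-C7 and C5-O3, and they close that ring. C4-C5 drops to a single bond, and C7-O3 drops to a single bond. The one group changed is the halogen: a bromine atom in the bromo member, a fluorine atom in the fluoro member. On each side it sits directly on C4, an atom whose bonds change.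

Gas phase and electronic energy are common to the four reaction energies; which member has the lower, that is the more negative, reaction energy is said only for differences above 1.0 kcal/mol; reactants and products keep the structures optimised at B3LYP-D3(BJ)/def2-SVP, at whichever level their energy is computed; for both members the reaction energy is taken between the separate, relaxed molecules of the two sides, right-hand side less left-hand side.

The bromo member has a reaction energy of -36.0 kcal/mol at B3LYP-D3(BJ)/def2-SVP, the fluoro member one of -44.1 kcal/mol: the fluoro member is lower in reaction energy by 8.1 kcal/mol.

At B3LYP-D3(BJ)/def2-TZVP the reaction energy of the bromo member is -30.7 kcal/mol and that of the fluoro member -38.6 kcal/mol: a difference of 7.9 kcal/mol, and the fluoro member lies lower.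

The difference, the fluoro member's reaction energy less the bromo member's, is itself a reaction energy: that of a formal exchange, the fluoro member's reaction run forwards and the bromo member's run backwards.

As the level changes, the bromo member's reaction energy shifts by +5.3 kcal/mol, the fluoro member's by +5.5 kcal/mol; that takes the difference from -8.1 kcal/mol to -7.9 kcal/mol: a change of 0.2 kcal/mol.

The count for this class covers 461 pairs built from 357 reactions: signs aside, the median is 6.2 kcal/mol for a reaction energy's shift and 0.4 kcal/mol for a difference's change, and 1.1 kcal/mol bounds the change in eight pairs out of ten; of 393 pairs with a lower member at B3LYP-D3(BJ)/def2-SVP, that member is still the lower at B3LYP-D3(BJ)/def2-TZVP in 382, the other one in none, and the call is too close in 11; this pair is part of that count.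

In the case of one more pair from this class, carry the difference at B3LYP-D3(BJ)/def2-SVP over unchanged; eight times out of ten the difference at B3LYP-D3(BJ)/def2-TZVP lies within 1.1 kcal/mol of that; the ranking is kept in 382 of 393 ranked pairs; for a single reaction energy the median shift is 6.2 kcal/mol, two times the difference's 0.4 kcal/mol or more; the accuracy of either level is not what these counts test.

For this pair the rule is off by 0.2 kcal/mol, a miss within the 1.1 kcal/mol that covers eight pairs in ten; the fluoro member stays the lower member, at B3LYP-D3(BJ)/def2-SVP and at B3LYP-D3(BJ)/def2-TZVP.

How often such an estimate holds was counted on some computed cases of the class; for further cases it may hold less often.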